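In the reaction `CC(C)/[C:9](=[N:8]\C)[N-:6][N+:4]#[C:2]c1ccccc1>>CC(C)[c:9]1[n:8](C)[c:2](-c2ccccc2)[n:4][n:6]1`, a phenyl group sits on C2, a methyl group on N8 and an isopropyl group on C9, the carbon next to N8. The step drawn here, read from left to right, is a ring closure of an N-imidoyl nitrile imine to a 4H-1,2,4-triazole.

The reactant is an open chain of five atoms, running C2, N4, N6, C9, N8, with C2 and N8 as its two ends. Formal charges stand on two neighbouring nitrogen atoms: N4 carries the positive charge and N6 the negative one. C2 is triply bonded to N4, and N6 is singly bonded to C9, which is doubly bonded to N8. At the ends of the chain, C2 has two neighbours, the phenyl carbon and N4, and N8 has two, the methyl carbon and C9.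

One bond forms: C2-N8 joins the two ends of the chain. The remaining drawn changes are changes of bond order within the chain. C2-N4, triple in the reactant, is a double bond in the product. N6-C9 rises to a double bond. C9-N8 drops to a single bond.

The product carries a new five-membered ring of three nitrogen atoms and two carbon atoms. In it, N8 bears the methyl group and is bonded to both C2 and C9, C2 bears the phenyl group beside its new neighbour, and no formal charge stands on N4 or N6.

Both barriers start from the reactant at its lowest located minimum; B3LYP-D3(BJ)/def2-SVP, gas phase, is the level of geometries, harmonic frequencies and energies alike; in this class one molecule passes through the saddle point. A barrier with zero-point energy is the electronic barrier plus the change in the energy that vibrations retain at absolute zero. This step has an electronic barrier of 4.5 kcal/mol; with zero-point energy it stands at 4.1 kcal/mol: a correction of -0.4 kcal/mol. 65 of this class's steps give a median correction of -0.5 kcal/mol; their middle four fifths span -0.6 kcal/mol to -0.4 kcal/mol; the step told here lies at the upper end of that range. An estimate for a further step of the class: its electronic barrier with 0.5 kcal/mol taken off, give or take 0.1 kcal/mol; at least four counted steps in five bear that out. The rule's answer for this step is 4.0 kcal/mol, the calculated barrier 4.1 kcal/mol; they part by 0.1 kcal/mol: inside the margin.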